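`CC(C)[C:2](=O)[O:6]/[CH:4]=[CH:8]\[C:1](C)=[O:3]>>CC(C)[C:2](=O)[O:3]/[C:1](C)=[CH:8]\[CH:4]=[O:6]`

`CC(=O)c1ccc([C:2](=O)[O:6]/[CH:4]=[CH:8]\[C:1](C)=[O:3])cc1>>CC(=O)c1ccc([C:2](=O)[O:3]/[C:1](C)=[CH:8]\[CH:4]=[O:6])cc1`

Read from left to right, both reactions drawn here are of one class: each is a 1,5-shift of an acyl group between the two oxygens of an enol ester of a 1,3-dicarbonyl compound.

Notes to self. Same in both reactions: the enol part and everything that reacts. O6 sits on C4, C4 is a CH double-bonded to C8, C8 is a CH joined to C1, and C1 carries a methyl group and the ketone oxygen O3. O6 is also bonded to C2, the carbonyl carbon of the ester. Each reactant is therefore an enol ester with a ketone at the other end of its carbon-carbon double bond. The isopropyl member and the 4-acetylphenyl member share this frame atom for atom.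

The change, for both: O3-C2 forms and O6-C2 breaks. In the same step, as drawn, C1-C8 rises to a double bond, C4-O6 rises to a double bond, O3-C1 drops to a single bond and C8-C4 drops to a single bond.

The one group that differs sits directly on C2, the atom at the centre of those two bonds. In the isopropyl member it is an isopropyl group. In the 4-acetylphenyl member it is a benzene ring bonded to C2 through one ring carbon, with an acetyl group at the para position. That acetyl group is further off, and its carbonyl is drawn the same in reactant and product.

Each product is again an enol ester: O3 is now the ester oxygen on C1, C1 keeps its methyl group and is double-bonded to C8, and C4 is an aldehyde carbon with O6 as its oxygen.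

The kind of energy and the medium stay the same throughout: electronic energy, in the gas phase; which barrier is the lower is said only for gaps over 1.0 kcal/mol; the zero of both barriers is the reactant at its lowest located minimum; one set of geometries, from B3LYP-D3(BJ)/def2-SVP, serves both levels.

At M06-2X/def2-TZVP the barrier is 18.4 kcal/mol for the isopropyl member and 22.7 kcal/mol for the 4-acetylphenyl member, a gap of 4.3 kcal/mol with the isopropyl member as the lower.

The barriers at ωB97M-V/def2-TZVP are 16.1 kcal/mol for the isopropyl member and 20.0 kcal/mol for the 4-acetylphenyl member: the isopropyl member has the lower barrier, by 3.9 kcal/mol.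

Set against M06-2X/def2-TZVP, ωB97M-V/def2-TZVP moves the isopropyl member's barrier by -2.3 kcal/mol and the 4-acetylphenyl member's by -2.7 kcal/mol; the gap, the 4-acetylphenyl member's barrier less the isopropyl member's, goes from +4.3 kcal/mol to +3.9 kcal/mol: a move of 0.4 kcal/mol.

Across 311 counted pairs of 235 reactions in this class, the median size of a barrier's move is 2.3 kcal/mol, that of a gap's move 0.2 kcal/mol; 0.4 kcal/mol or less is the move of eight gaps in ten; where the gap is called at M06-2X/def2-TZVP, in 170 pairs, the order holds at ωB97M-V/def2-TZVP in 158, turns in none and is too close to call in 12; the count takes in this pair too.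

As for a further pair of this class, the gap at M06-2X/def2-TZVP stands for the gap at ωB97M-V/def2-TZVP, give or take 0.4 kcal/mol in eight cases of ten; a single barrier is another matter: its median move, 2.3 kcal/mol, is at least twice the gap's, 0.2 kcal/mol; none of these numbers says how accurate either level is.

This pair's gap moves by 0.4 kcal/mol, within the allowance of 0.4 kcal/mol; the pair's order holds: the isopropyl member has the lower barrier at M06-2X/def2-TZVP and at ωB97M-V/def2-TZVP.

How often such an estimate holds was counted on some computed cases of the class; for further cases it may hold less often.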